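Here is the drawing the forecaster looked at with nothing else in hand, and I want you to read it in the same way: `COC(=O)[C:8]1=[CH:4][C@H:9]2C[C@H](c3ccsc3)[C@@H:3]1[O:2][C:6]2=O>>COC(=O)[C:8]1=[CH:3][C@@H](c2ccsc2)C[CH:9]=[CH:4]1.O=[C:6]=[O:2]`.

The step drawn here, read from left to right, is a retro-Diels-Alder loss of carbon dioxide from the bicyclic adduct of a 2-pyrone and an alkene.

What can you read off before any computing? The six-membered ring runs through C8, C4, C9, a methylene, the carbon bearing the thiophene ring, and C3. C8 carries the ester group and is drawn double to C4. A bridge spans that ring: it leaves C3, passes through O2 to the carbonyl carbon C6, and ends at C9. Two bonds break, C9-C6 and C3-O2, and the atoms O2 and C6 leave as part of carbon dioxide. On the product side C8-C3 rises to a double bond, C9-C4 rises to a double bond, and C4-C8 drops to a single bond. O2-C6 rises to a double bond as well.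

So how hard should this be? The forecaster reasoned that two single bonds had to be stretched in one and the same transition state. The forecaster judged the driving force to be large, with a very stable linear molecule set free. It also expected help from the ester group on C8, which should stabilise the developing diene and polarise the alkene.

What about the two breaking bonds? The forecaster thought the carbon-oxygen bond at C3 was the weaker and more polar of the two. It reasoned that cleavage there would leave negative character on the oxygen that the lactone carbonyl could already delocalise. The forecaster expected that bond to run ahead and the carbon-carbon bond from C9 to C6 to lag, since breaking it should be less assisted. And where on the path should the saddle point sit? The forecaster judged both bonds to be neither intact nor severed there and concluded that the transition state would be central.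

Now the calculation. The saddle point has a single imaginary frequency of 525i cm-1. What is that motion made of? Of the stretching of the two breaking bonds in the imaginary mode, C9-C6 makes up 69%.

Take the carbon-carbon bond. You start from C9-C6 at 1.53 Å at the reactant end of the path and arrive at C9-C6 at 1.82 Å at the transition state. The forecast of 2.30 Å for C9-C6 proved 0.48 Å too long.

Now the carbon-oxygen bond, which goes from C3-O2 at 1.45 Å at the reactant end of the path to C3-O2 at 2.17 Å at the transition state. The forecast of 2.05 Å for C3-O2 proved 0.12 Å too short, which counts as a hit.

Lengths give you one view. A second measure needs defining: by bond order is meant the Wiberg bond order in the IAO basis, by charge the IAO charge, at B3LYP-D3(BJ)/def2-SVP. How far has each bond come at the saddle point? The optimised structure has C9-C6 with a bond order of 0.55 at the transition state and C3-O2 with a bond order of 0.27. C9-C6 stands at 41% of its change in bond order, and C3-O2 stands at 70% of its change in bond order. On average the two breaking bonds stand at 56% of their change in bond order. The blind forecast that the transition state would be central holds: the saddle point is central.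

As for the sequence, along the path C3-O2 changes before C9-C6, and the path runs in one stage. What of the other bonds that the drawing rewrites? The transition state has C9-C4 with a bond order of 1.31 at the transition state, C8-C3 with a bond order of 1.38 and O2-C6 with a bond order of 1.51. Beside them stands C4-C8 with a bond order of 1.37.

Now for the energy, where you need the convention: energies are given in free energy (low modes after Grimme, 1 atm) at PBE0-D3(BJ)/def2-SVP//B3LYP-D3(BJ)/def2-SVP in the gas phase and a barrier is counted from the minimum at the reactant end of the path, unless something else is named. The step as a whole comes with a reaction energy of -6.8 kcal/mol between the minima at the two ends of the path, in free energy (low modes after Grimme, 1 atm) at PBE0-D3(BJ)/def2-SVP//B3LYP-D3(BJ)/def2-SVP in the gas phase.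

How far does a continuum medium move the climb? The barrier, counted from the reactant at its lowest located minimum, moves by 0.2 kcal/mol on the way from the gas phase into the SMD (solvation model based on density) continuum model of acetonitrile, at B3LYP-D3(BJ)/def2-SVP, in electronic energy: the two values count as about the same. Change the medium once more and the barrier, counted from the reactant at its lowest located minimum, moves by 0.1 kcal/mol on the way from the gas phase into the SMD (solvation model based on density) continuum model of toluene, at B3LYP-D3(BJ)/def2-SVP, in electronic energy: the two values count as about the same.

So how high is the climb? Keeping the structures of the saddle point and of the minima on both sides as B3LYP-D3(BJ)/def2-SVP gave them, the barrier in free energy (low modes after Grimme, 1 atm) above the minimum at the reactant end of the path in the gas phase is 29.4 kcal/mol at B3LYP-D3(BJ)/def2-SVP, 29.4 kcal/mol at B3LYP/6-31G(d), 38.2 kcal/mol at M06-2X/6-31G(d), 36.5 kcal/mol at M06-2X/def2-TZVP and 34.7 kcal/mol at PBE0-D3(BJ)/def2-SVP. The blind forecast of 27.0 kcal/mol for the barrier in free energy (low modes after Grimme, 1 atm) above the minimum at the reactant end of the path at PBE0-D3(BJ)/def2-SVP//B3LYP-D3(BJ)/def2-SVP in the gas phase proved 7.7 kcal/mol too low.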